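Start with what sits where, and take `[CH2:3]=[C:1](/[C:4](C)=[CH:6]\[CH3:7])C(F)(F)F` atom by atom. C1 carries a trifluoromethyl group and is doubly bonded to the methylene carbon C3. Next to C1 stands C4, which carries a methyl group and is doubly bonded to C6. C6 bears one hydrogen and is joined to the methyl carbon C7, and one hydrogen of that methyl group is H7.

Now see the whole step as drawn: `C/[C:4]([C:1](C(F)(F)F)=[CH2:3])=[CH:6]/[CH3:7]>>C/[C:4](=[C:1](\C(F)(F)F)[CH3:3])[CH:6]=[CH2:7]`. What changes? H7-C3 forms and H7-C7 breaks. C1-C3 drops to a single bond and C6-C4 drops to a single bond. C4-C1 rises to a double bond and C7-C6 rises to a double bond. As drawn, from left to right, this step is a [1,5]-sigmatropic hydrogen shift.

What would you look for from the structures alone? The forecaster reasoned that C7, C6, C4, C1, C3 and H7 would form a closed loop. It reasoned that the breaking and the forming would be coupled through that loop, and that they would run in one continuous motion through one transition state. The path was expected to run in a single stage. The forecaster judged C7 and C3 to be similar in kind. It expected a reaction close to thermoneutral, with nothing strong to pull the transition state toward either end. The forecaster concluded that H7 would sit roughly midway between C7 and C3 at the saddle point. It expected the two bonds to change in concert and the transition state to be central. The forecaster thought the height of the barrier would come from stretching a strong carbon-hydrogen bond.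

Now walk the path from the reactant end. Unless the sentence names something else, read every energy as electronic energy at B3LYP-D3(BJ)/def2-SVP in the gas phase and every barrier as measured from the minimum at the reactant end of the path. Bond orders are Wiberg bond orders in the IAO basis. Keep your eye on H7 between C3 and C7: at 3% of the stretch of the path in which the bonds change, the electronic energy at B3LYP-D3(BJ)/def2-SVP in the gas phase is 14.0 kcal/mol above the minimum at the reactant end of the path, with H7-C3 at 2.00 Å (bond order 0.05), H7-C7 at 1.11 Å (0.90).

Where does the transition state lie? The transition state lies at 48% of the stretch of the path in which the bonds change. The blind forecast that the transition state would be central holds: judged by how far the bond changes have come at the transition state, 51% on average (under 40% early, over 60% late), the transition state is central; the per cent of the stretch says where it lies on the way, which is another measure.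

How high is that transition state? The calculation gives a barrier of 38.8 kcal/mol at ωB97M-V/def2-TZVP//B3LYP-D3(BJ)/def2-SVP in the gas phase, in electronic energy, above the minimum at the reactant end of the path. The path itself carries a barrier of 34.1 kcal/mol at B3LYP-D3(BJ)/def2-SVP in the gas phase, in electronic energy, above the minimum at the reactant end of the path. The blind forecast of 36.0 kcal/mol for the barrier in electronic energy above the minimum at the reactant end of the path at B3LYP-D3(BJ)/def2-SVP in the gas phase lies 1.9 kcal/mol over the calculated value and counts as a hit.

What about the sequence of the two changes at H7? The blind forecast that the two bonds would change together along the path is left without a verdict here.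

And the shape of the energy profile? The forecast that the path would run in one stage holds: the path runs in one stage.

Now look at H7 again, with C3 and C7 on either side: at 77% of the stretch of the path in which the bonds change, the electronic energy at B3LYP-D3(BJ)/def2-SVP in the gas phase is 22.5 kcal/mol above the minimum at the reactant end of the path, with H7-C3 at 1.12 Å (bond order 0.84), H7-C7 at 1.84 Å (0.10). The point at 77% of that stretch is not the path's end: its energy stands 20.5 kcal/mol above the minimum at the product end of the path. The step has a 2.0 kcal/mol reaction energy at B3LYP-D3(BJ)/def2-SVP in the gas phase, in electronic energy, between the minima at the two ends of the path.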